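Read off, from the reaction as drawn, which groups sit on the reacting atoms: `C/[CH:10]=[CH:4]\CO.FC(F)(F)[C:1](=[O:6])[O:8][OH:7]>>C[C@@H:10]1[C@H:4](CO)[O:7]1.FC(F)(F)[C:1]([OH:6])=[O:8]`. The step drawn here, read from left to right, is an epoxidation of an alkene by a peracid (the Prilezhaev reaction). Start with the left-hand molecule, `C/[CH:10]=[CH:4]\CO`, which is an alkene and an alcohol. Its double bond joins C10 and C4, and each of these two carbons carries one hydrogen. C10 also carries a methyl group. C4 carries a hydroxymethyl group, whose atoms stay unlabelled and have no bond on the list of changes. The two groups are drawn cis across the double bond.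

Now the partner, `FC(F)(F)[C:1](=[O:6])[O:8][OH:7]`: what is it? Trifluoroperacetic acid. C1 carries the trifluoromethyl group, a double bond to O6 and a single bond to O8. O8 is joined to O7 by the peroxide bond O7-O8, and O7 bears H7.

Which bonds have to change? Start at O7, which has two bonds as drawn: O7-O8 breaks and O7-H7 breaks. O7 then takes two new bonds to the alkene carbons: C10-O7 forms and C4-O7 forms. C10-C4 drops to a single bond. And where does H7 end up? On O6: H7-O6 forms. C1-O6 drops to a single bond, and O8-C1 rises to a double bond.

What do you have on the right? `C[C@H:10]1[O:7][C@H:4]1CO`, an epoxide: a ring of three atoms, C10, C4 and O7, with the methyl group on C10 and the hydroxymethyl group on C4. Beside it stands `[O:8]=[C:1]([OH:6])C(F)(F)F`, trifluoroacetic acid, whose hydroxyl oxygen is O6.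

Counted from the separated molecules: electronic energies, gas phase, geometries from B3LYP-D3(BJ)/def2-SVP throughout. Between B3LYP/def2-SVP and B3LYP-D3(BJ)/def2-SVP this step's barrier moves by -4.6 kcal/mol: from 7.3 kcal/mol to 2.7 kcal/mol. The 149 steps of its class computed alike show -4.3 kcal/mol in the median for that change, eight of ten between -5.4 kcal/mol and -3.5 kcal/mol: this step lies inside that span. Add the class's median to a barrier at B3LYP/def2-SVP: in eight of ten or more of these steps the sum lay within 1.1 kcal/mol of the barrier at B3LYP-D3(BJ)/def2-SVP; on a next step of the class allow for as much. Tried on this step: 3.0 kcal/mol expected, 2.7 kcal/mol found at B3LYP-D3(BJ)/def2-SVP: off by 0.3 kcal/mol, inside the allowance.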